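Question: for the cycloaddition `C/[N+:8]([O-:3])=[CH:9]/c1ccc(Cl)cc1.C/[CH:7]=[CH:2]/C=O>>C[N:8]1[O:3][C@@H:2](C=O)[C@H:7](C)[C@@H:9]1c1ccc(Cl)cc1`, what does "the barrier" mean, and which numbers can be quoted for its one saddle point?

Answer. Start with the groups around the reacting atoms. In `C/[N+:8]([O-:3])=[CH:9]/c1ccc(Cl)cc1` the carbon C9 carries the chlorophenyl ring and one hydrogen, the positively charged N8 carries a methyl group, and O3 holds the formal negative charge. In `C/[CH:7]=[CH:2]/C=O` the carbon C7 bears a methyl group and C2 bears the aldehyde group. The product `C[N:8]1[O:3][C@@H:2](C=O)[C@H:7](C)[C@@H:9]1c1ccc(Cl)cc1` has a ring of five atoms, made up of N8, O3, C2, C7 and C9. Reaching it requires two new bonds: C9-C7 forms and O3-C2 forms. C9-N8 drops to a single bond, and C7-C2 drops to a single bond. At the transition state the reacting atoms form a ring of five atoms, and its shape is endo, with the aldehyde carbonyl group s-cis to the reacting C7-C2 double bond.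

How high does this saddle point lie, and above what? A convention comes before any number: what follows is electronic energy at ωB97M-V/def2-TZVP on geometries from B3LYP-D3(BJ)/def2-SVP in the gas phase wherever nothing else is named, with each barrier counted from the separated molecules. On these terms the calculation finds a 15.0 kcal/mol barrier in electronic energy above the separated molecules at ωB97M-V/def2-TZVP//B3LYP-D3(BJ)/def2-SVP in the gas phase.

From where else can the count start? The two partners can form a complex ahead of the saddle point, and with that complex as zero the same saddle point shows a 23.3 kcal/mol barrier in electronic energy above the complex of the two partners at ωB97M-V/def2-TZVP//B3LYP-D3(BJ)/def2-SVP in the gas phase. As for the distance between the two zeros, counted from the complex of the two partners the barrier in electronic energy at B3LYP-D3(BJ)/def2-SVP in the gas phase is 11.4 kcal/mol higher than counted from the separated molecules. Keep basis-set superposition in mind: with a double-zeta basis, partners that sit close use each other's basis functions, so the complex and the saddle point both come out a few kcal/mol too low relative to the separated molecules.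

What do other levels give on the same geometries? Set side by side, the barrier in electronic energy above the separated molecules in the gas phase, always with the saddle point and the minima on both sides as optimised at B3LYP-D3(BJ)/def2-SVP, comes to 9.1 kcal/mol at B3LYP-D3(BJ)/def2-SVP, 16.6 kcal/mol at B3LYP-D3(BJ)/def2-TZVP, 7.3 kcal/mol at PBE0-D3(BJ)/def2-SVP, 17.2 kcal/mol at ωB97X-D/def2-TZVP and 15.0 kcal/mol at ωB97M-V/def2-TZVP. How do these results read as shifts? With the functional kept, going from B3LYP-D3(BJ)/def2-SVP to B3LYP-D3(BJ)/def2-TZVP//B3LYP-D3(BJ)/def2-SVP, in electronic energy in the gas phase, raises the barrier, counted from the separated molecules, by 7.5 kcal/mol. With the basis kept, going from B3LYP-D3(BJ)/def2-SVP to PBE0-D3(BJ)/def2-SVP//B3LYP-D3(BJ)/def2-SVP, in electronic energy in the gas phase, lowers the barrier, counted from the separated molecules, by 1.8 kcal/mol. With both changed, going from B3LYP-D3(BJ)/def2-SVP to ωB97X-D/def2-TZVP//B3LYP-D3(BJ)/def2-SVP, in electronic energy in the gas phase, raises the barrier, counted from the separated molecules, by 8.1 kcal/mol.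

What does a surrounding medium do to the count? For the first continuum, going from the gas phase to a conductor-like polarizable continuum model of toluene at B3LYP-D3(BJ)/def2-SVP, in electronic energy, raises the barrier, counted from the separated molecules, by 2.2 kcal/mol. For the second, going from the gas phase to a conductor-like polarizable continuum model of acetonitrile at B3LYP-D3(BJ)/def2-SVP, in electronic energy, raises the barrier, counted from the separated molecules, by 4.2 kcal/mol.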